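`Cc1ccc([C:4](=[O:8])[CH2:2][SiH:7](C)C)cc1`

In the reactant, the carbonyl carbon C4 carries a double bond to O8 and an aryl ring with a methyl group in the para position. Next to C4 stands the methylene carbon C2, and C2 is bonded to Si7. Si7 bears two methyl groups and one hydrogen, and O8 has no bond to it as drawn. The reaction as drawn is `Cc1ccc([C:4](=[O:8])[CH2:2][SiH:7](C)C)cc1>>Cc1ccc([C:4]([O:8][SiH:7](C)C)=[CH2:2])cc1`. The step drawn here, read from left to right, is a 1,3-shift of a silyl group from carbon to oxygen. Si7-O8 forms and Si7-C2 breaks, while C2-C4 rises to a double bond and C4-O8 drops to a single bond.

The forecaster reasoned that silicon would accept a fifth ligand readily. It reasoned that O8 would bond to Si7 while Si7-C2 stayed largely intact. Si7-O8 should therefore change before Si7-C2. The forecaster pictured one continuous motion with no intermediate, and it concluded that the path would run in a single stage. The forecaster reasoned that the gain of a silicon-oxygen bond would pull the transition state towards the reactant. It judged that the cost of partly breaking Si7-C2 would keep the transition state from being truly early, and it concluded that the transition state should be central. The forecaster reasoned that the small dimethylsilyl group would lower the cost of the fifth ligand at Si7, and it guessed the height of the barrier from that.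

The path itself comes next. What follows is electronic energy at B3LYP-D3(BJ)/def2-SVP in the gas phase wherever nothing else is named, with each barrier counted from the minimum at the reactant end of the path. For the bonds, the bond orders are of Wiberg's kind, in the IAO basis and the charges are IAO charges. Where does the transition state lie? The transition state lies at 57% of the stretch of the path in which the bonds change. The atom to look at there is Si7, with its bonds to O8 and C2: 57% into the stretch of the path in which the bonds change, the electronic energy at B3LYP-D3(BJ)/def2-SVP in the gas phase stands at 32.8 kcal/mol above the minimum at the reactant end of the path; Si7-O8 is 1.95 Å long (bond order 0.43), Si7-C2 is 2.28 Å long (0.39). The blind forecast that the transition state would be central holds: judged by how far the bond changes have come at the transition state, 55% on average (under 40% early, over 60% late), the transition state is central; the per cent of the stretch says where it lies on the way, which is another measure.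

Do the two bonds at Si7 change together or one after the other? Si7-O8 is half changed at 53% of the stretch of the path in which the bonds change. In the same stretch, Si7-C2 is half changed at 55% of that stretch. The blind forecast that Si7-O8 would change before Si7-C2 along the path stays open: the calculation does not settle it.

How high is the climb? For the barrier, the calculation gives a barrier of 29.2 kcal/mol in electronic energy above the minimum at the reactant end of the path at ωB97M-V/def2-TZVP//B3LYP-D3(BJ)/def2-SVP in the gas phase. The path's own profile has a barrier of 32.8 kcal/mol in electronic energy above the minimum at the reactant end of the path at B3LYP-D3(BJ)/def2-SVP in the gas phase. The blind forecast of 28.0 kcal/mol for the barrier in electronic energy above the minimum at the reactant end of the path at B3LYP-D3(BJ)/def2-SVP in the gas phase was 4.8 kcal/mol too low. On the profile as a whole, the blind forecast that the path would run in one stage holds: the path has a single stage.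

Si7 is again the atom to look at, with O8 on one side and C2 on the other: 100% into the stretch of the path in which the bonds change, the electronic energy at B3LYP-D3(BJ)/def2-SVP in the gas phase stands at 14.9 kcal/mol above the minimum at the reactant end of the path; Si7-O8 is 1.75 Å long (bond order 0.71), Si7-C2 is 2.75 Å long (0.04). At 100% of that stretch the path is not yet at its end: the energy there lies 19.9 kcal/mol above the minimum at the product end of the path. The step has a reaction energy of -5.0 kcal/mol in electronic energy between the minima at the two ends of the path at B3LYP-D3(BJ)/def2-SVP in the gas phase.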